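In `C[C@@:7](c1ccc(Br)cc1)([CH2:8][CH:9]=[CH2:2])[CH:1]=[CH2:3]>>C/[C:7](c1ccc(Br)cc1)=[CH:1]/[CH2:3][CH2:2][CH:9]=[CH2:8]`, C7 is a quaternary carbon that bears a methyl group and a para-bromophenyl group. It is also bonded to C1, the inner carbon of a vinyl group, and to C8, the methylene link of an allyl arm. C2 and C3 are both unsubstituted methylene ends.

As drawn, from left to right, this step is a Cope rearrangement.

The new bond C2-C3 forms between these two ends, and C8-C7 breaks. C9-C8 rises to a double bond, C7-C1 rises to a double bond, C2-C9 drops to a single bond and C1-C3 drops to a single bond. At the transition state the reacting atoms form a ring of six atoms in a boat shape.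

From these structures one would expect the para-bromophenyl group on C7 to ease the breaking of C8-C7 and to bring the barrier under that of an unsubstituted hexadiene. The forecaster reasoned that relief at the quaternary carbon would push the same way. It reasoned that the boat shape would add a penalty against the chair. The forecaster argued that the new alkene at C7 would gain substitution and conjugation with the ring. It concluded that the step should be downhill.

Unless something else is named, barriers are counted from the reactant at its lowest located minimum and given in electronic energy, in the gas phase, at ωB97M-V/def2-TZVP//B3LYP-D3(BJ)/def2-SVP. The saddle point stands at a barrier of 47.1 kcal/mol in electronic energy above the reactant at its lowest located minimum at ωB97M-V/def2-TZVP//B3LYP-D3(BJ)/def2-SVP in the gas phase. For the height of this climb, the blind forecast of 34.0 kcal/mol for the barrier in electronic energy above the reactant at its lowest located minimum at ωB97M-V/def2-TZVP//B3LYP-D3(BJ)/def2-SVP in the gas phase lies 13.1 kcal/mol under the calculated value.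

Next in the series of energies comes a barrier of 45.5 kcal/mol in electronic energy with zero-point energy above the reactant at its lowest located minimum at ωB97M-V/def2-TZVP//B3LYP-D3(BJ)/def2-SVP in the gas phase. The enthalpy of activation is the difference in enthalpy between the transition state and the reactant. Here the calculation reports a barrier of 45.3 kcal/mol in enthalpy above the reactant at its lowest located minimum at ωB97M-V/def2-TZVP//B3LYP-D3(BJ)/def2-SVP in the gas phase. Free energy enters as a barrier of 46.5 kcal/mol in free energy (harmonic, 1 atm) above the reactant at its lowest located minimum at ωB97M-V/def2-TZVP//B3LYP-D3(BJ)/def2-SVP in the gas phase. The treatment of the low modes leads to a barrier of 46.0 kcal/mol in free energy (low modes after Grimme, 1 atm) above the reactant at its lowest located minimum at ωB97M-V/def2-TZVP//B3LYP-D3(BJ)/def2-SVP in the gas phase. The other standard state brings a barrier of 46.5 kcal/mol in free energy (harmonic, 1 M) above the reactant at its lowest located minimum at ωB97M-V/def2-TZVP//B3LYP-D3(BJ)/def2-SVP in the gas phase. With the low modes treated in that state, the step has a barrier of 46.0 kcal/mol in free energy (low modes after Grimme, 1 M) above the reactant at its lowest located minimum at ωB97M-V/def2-TZVP//B3LYP-D3(BJ)/def2-SVP in the gas phase.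

Turning to the level of theory, on the geometries optimised at B3LYP-D3(BJ)/def2-SVP, the saddle point's and those of the minima on both sides, the barrier in electronic energy above the reactant at its lowest located minimum in the gas phase comes to 37.4 kcal/mol at B3LYP-D3(BJ)/def2-SVP, 44.9 kcal/mol at M06-2X/6-31G(d), 44.5 kcal/mol at M06-2X/def2-TZVP, 47.1 kcal/mol at ωB97X-D/def2-SVP and 47.1 kcal/mol at ωB97M-V/def2-TZVP. Taken one at a time, with B3LYP-D3(BJ)/def2-SVP as the reference, M06-2X/6-31G(d)//B3LYP-D3(BJ)/def2-SVP gives a barrier, counted from the reactant at its lowest located minimum, that is 7.5 kcal/mol higher, in electronic energy in the gas phase. Next, with B3LYP-D3(BJ)/def2-SVP as the reference, M06-2X/def2-TZVP//B3LYP-D3(BJ)/def2-SVP gives a barrier, counted from the reactant at its lowest located minimum, that is 7.1 kcal/mol higher, in electronic energy in the gas phase. The third such comparison is this: with B3LYP-D3(BJ)/def2-SVP as the reference, ωB97X-D/def2-SVP//B3LYP-D3(BJ)/def2-SVP gives a barrier, counted from the reactant at its lowest located minimum, that is 9.7 kcal/mol higher, in electronic energy in the gas phase.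

Two continuum solvents close the survey. At B3LYP-D3(BJ)/def2-SVP, in electronic energy, a conductor-like polarizable continuum model of acetonitrile in place of the gas phase moves the barrier, counted from the reactant at its lowest located minimum, by 0.1 kcal/mol: the two values count as about the same, and at B3LYP-D3(BJ)/def2-SVP, in electronic energy, the SMD (solvation model based on density) continuum model of acetonitrile in place of the gas phase moves the barrier, counted from the reactant at its lowest located minimum, by 0.4 kcal/mol: the two values count as about the same. For the other solvent, at B3LYP-D3(BJ)/def2-SVP, in electronic energy, a conductor-like polarizable continuum model of toluene in place of the gas phase moves the barrier, counted from the reactant at its lowest located minimum, by 0.0 kcal/mol: the two values count as about the same, and at B3LYP-D3(BJ)/def2-SVP, in electronic energy, the SMD (solvation model based on density) continuum model of toluene in place of the gas phase moves the barrier, counted from the reactant at its lowest located minimum, by 0.4 kcal/mol: the two values count as about the same.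

As for where the step leads, the blind forecast of -10.0 kcal/mol for the reaction energy in electronic energy between the reactant and the product, each at its lowest located minimum at ωB97M-V/def2-TZVP//B3LYP-D3(BJ)/def2-SVP in the gas phase lies 6.3 kcal/mol under the calculated value. The path ends with a -5.7 kcal/mol reaction energy in electronic energy between the minima at the two ends of the path at ωB97M-V/def2-TZVP//B3LYP-D3(BJ)/def2-SVP in the gas phase. The step has a -3.7 kcal/mol reaction energy in electronic energy between the reactant and the product, each at its lowest located minimum at ωB97M-V/def2-TZVP//B3LYP-D3(BJ)/def2-SVP in the gas phase. The same path shows a -7.4 kcal/mol reaction energy in electronic energy between the minima at the two ends of the path at B3LYP-D3(BJ)/def2-SVP in the gas phase.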